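In the reaction `CC1O[C:4](C)(O)[C:1]1(N)[OH:8]>>CC(O[CH:4](C)O)[C:1](N)=[O:8]`, C1 bears an amino group and the hydroxyl oxygen O8, and the adjacent C4 bears a methyl group and a second hydroxyl group. In this step, as in every member of its class, a carbon-hydrogen bond forms, a carbon-carbon bond breaks, a hydrogen-oxygen bond breaks and a carbon-oxygen single bond becomes a double bond; the members are steps that start from one molecule, all from two public data sets and recomputed here. The sorting looks at the changing bonds and at which of them share an atom, at nothing beyond in the molecule; the members hold up to 10 non-hydrogen atoms. The reactant `CC1O[C:4](C)(O)[C:1]1(N)[OH:8]` is a four-membered ring of three carbons and one oxygen. C1 and C4 are adjacent members of that ring, and C4 is also bonded to the ring oxygen. The fourth ring member bears a methyl group and a hydrogen, and it links C1 to the ring oxygen. In the step, O8-H8 breaks and C4-H8 forms, which moves the hydroxyl hydrogen of C1 onto C4. C4-C1 breaks, which opens the ring, and C1-O8 rises to a double bond. The four changing bonds run round the atoms C1, O8, H8, C4 and back to C1, and at the saddle point these reacting atoms form a ring of four atoms. The product `C[CH:4](O)OC(C)[C:1](N)=[O:8]` is an open chain, and what is new in it is a primary amide and a new carbon-hydrogen bond: C1 is now the amide carbon, double-bonded to O8, and C4 now bears the former H8 in place of its bond to C1, which makes it a hemiacetal carbon. One level throughout, B3LYP-D3(BJ)/def2-SVP, geometries and harmonic frequencies included; 298.15 K, an ideal gas at 1 atm; in this class one molecule passes through the saddle point; each barrier is taken from the minimum at the reactant end of the path. A free energy of activation holds more than the electronic barrier: the changes in zero-point energy and thermal enthalpy, and the entropy change times minus the temperature. A correction of -2.6 kcal/mol leads from this step's barrier of 54.8 kcal/mol in electronic energy to 52.2 kcal/mol in free energy. 191 steps of the class are counted: their median correction is -5.2 kcal/mol, and four of five run from -6.4 kcal/mol to -3.9 kcal/mol; this step's correction lies over that range. A margin of 1.3 kcal/mol around the electronic barrier less 5.2 kcal/mol took in at least four in five of these steps: keep it for a further step. For this step the median correction gives 49.6 kcal/mol, the computed barrier 52.2 kcal/mol: a gap of 2.6 kcal/mol, outside the margin.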